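Start with what sits on or next to the reacting atoms, and keep the reaction as drawn in front of you: `CCC=[C:1]=[O:4].C[C:5](F)=[C:8]=O>>CC/C=[C:1]1\[O:4][C:8](=O)[C@@:5]1(C)F`. The step drawn here, read from left to right, is a [2+2] cycloaddition of two ketenes to a 4-alkylidene beta-lactone (the diketene type).

What do you see at each reacting atom? Take the ethyl-bearing ketene, `CCC=[C:1]=[O:4]`. C1 is its central carbon. O4 is double-bonded to C1 on one side, and on the other side C1 is double-bonded to a carbon that bears one hydrogen and an ethyl group. C1 itself carries no substituent, then, and the ethyl group stands one atom away from it.

And the fluorine-bearing ketene, `C[C:5](F)=[C:8]=O`? Here C5 is the substituted end: it bears a methyl group and a fluorine atom, and it is double-bonded to C8. C8 is the central carbon of this ketene, and it carries an oxygen of its own, which has no label. The methyl group and the fluorine atom sit directly on a reacting atom, and C8 stands right next to them.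

Which bonds change? Two bonds form, and each runs from one ketene to the other. C5-C1 forms, joining the substituted end of the fluorine-bearing ketene to the central carbon of the ethyl-bearing one. C8-O4 forms, joining the central carbon of the fluorine-bearing ketene to the oxygen of the ethyl-bearing one. C5-C8 drops to a single bond. C1-O4 drops to a single bond.

What do you have at the end? The product, `CC/C=[C:1]1\[O:4][C:8](=O)[C@@:5]1(C)F`, contains a four-membered ring. Walk round it and you meet C1, O4, C8 and C5, and then C1 again. C1 keeps its double bond to the carbon with the ethyl group, and that double bond now stands outside the ring. O4 is the ring oxygen, bonded to C1 and C8. C8 keeps its unlabelled oxygen as a carbonyl group. C5 has four different neighbours: the methyl group, the fluorine atom, C1 and C8. Nothing leaves: every atom of the two ketenes is still there in the product.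

Energies are electronic, at B3LYP-D3(BJ)/def2-SVP in the gas phase, counted from the complex of the two partners; how far a bond has come means the share made of its change in Wiberg bond order between the path's two ends. The step has a barrier of 16.2 kcal/mol and a reaction energy of -36.3 kcal/mol. The saddle point has C5-C1 at 1.80 Å (bond order 0.53) and C8-O4 at 2.73 Å (bond order 0.10). 32%: so far, on the mean, the two forming bonds have come at the saddle point; over 251 steps of the class, computed alike, the median is 33%, and the middle eight tenths run from 26% to 44%: this step lies inside that span. Of these steps the half with a reaction energy of -30.8 kcal/mol or under has its saddle points at a median of 28%, the other half at 39%: in this class the bonds have come less far at the saddle points of the more downhill steps; this step is of the more downhill half. The 87 classes computed alike, cut in three by their median reaction energies: in the most downhill third (-107.9 kcal/mol to -31.5 kcal/mol) the classes' saddle points lie at a median of 27%, in the middle third at 39%, in the third at the uphill end (-9.5 kcal/mol to +39.7 kcal/mol) at 51%; this step's class, at -30.8 kcal/mol, is of the middle third; for related steps textbooks know this direction, the more downhill the earlier the saddle point, as the Hammond postulate. In 97 of every 100 steps of this step's class the bond that stands in C5-C1's place is further along at the saddle point than the one in C8-O4's, in 0 the other way round; in 3 the two are level or no call can be made; in this step C5-C1 is the further along. Eight of ten or more of the steps of this step's class keep within 11 points of its median; allow for as much on a next step of the class; less far the more downhill that next step is.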